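Notes to self on this rearrangement. Start from `C=[C:6](C)[CH:9](O)[C-:5]=[NH2+:8]`. C9 is the carbinol carbon: it carries the hydroxyl group, one hydrogen, and two carbon neighbours, C6 and C5. C6 is the inner carbon of an isopropenyl unit, so it also bears a methyl group and a double bond to a terminal methylene. C5 is drawn with a negative formal charge and a double bond to N8, which carries two hydrogens and the positive formal charge. C5 has only two neighbours, C9 and N8.

The product is `C=[C:6](C)/[C:5]([NH2:8])=[CH:9]/O`. Here the isopropenyl group sits on C5, not on C9. So C5-C6 forms and C6-C9 breaks: the whole alkenyl group shifts from one carbon to its neighbour. In the drawing, C5-N8 drops to a single bond, leaving a plain amino group, and C5-C9 rises to a double bond. Both formal charges are gone in the product, and C9 keeps its hydroxyl group and its hydrogen.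

At the saddle point C5, C6 and C9 form a three-membered ring of reacting atoms, with the migrating C6 bridging the other two. N8 stands outside that ring, and C5-N8 is the changing bond that lies outside it.

Questions to keep open. How high is the barrier for moving the isopropenyl group across? How much energy is set free once the charges are gone? And how far does each number depend on the level that is named with it?

Convention before any energies: unless something else is named, an energy here is an electronic energy at B3LYP-D3(BJ)/def2-SVP in the gas phase, and a barrier is counted from the minimum at the reactant end of the path. The saddle point and both minima were optimised there, and the other two levels are single points on those geometries.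

For the geometry's own level, the calculation finds a barrier in electronic energy above the minimum at the reactant end of the path at B3LYP-D3(BJ)/def2-SVP in the gas phase that comes to 28.7 kcal/mol. The step ends with a -39.8 kcal/mol reaction energy in electronic energy between the minima at the two ends of the path at B3LYP-D3(BJ)/def2-SVP in the gas phase.

Next level. The single points yield a barrier in electronic energy above the minimum at the reactant end of the path at M06-2X/def2-TZVP//B3LYP-D3(BJ)/def2-SVP in the gas phase that comes to 29.5 kcal/mol. As for the shift, going from B3LYP-D3(BJ)/def2-SVP to M06-2X/def2-TZVP//B3LYP-D3(BJ)/def2-SVP, in electronic energy in the gas phase, moves the barrier, counted from the minimum at the reactant end of the path, by 0.9 kcal/mol, which counts as about the same. Alongside it comes a -36.5 kcal/mol reaction energy in electronic energy between the minima at the two ends of the path at M06-2X/def2-TZVP//B3LYP-D3(BJ)/def2-SVP in the gas phase.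

Third level. Here the step has a barrier in electronic energy above the minimum at the reactant end of the path at ωB97M-V/def2-TZVP//B3LYP-D3(BJ)/def2-SVP in the gas phase that comes to 32.0 kcal/mol, and it comes with a -34.3 kcal/mol reaction energy in electronic energy between the minima at the two ends of the path at ωB97M-V/def2-TZVP//B3LYP-D3(BJ)/def2-SVP in the gas phase. For the shift, going from B3LYP-D3(BJ)/def2-SVP to ωB97M-V/def2-TZVP//B3LYP-D3(BJ)/def2-SVP, in electronic energy in the gas phase, raises the barrier, counted from the minimum at the reactant end of the path, by 3.4 kcal/mol.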